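`C=C[N:9]=[N+:8]=[N-:4].FC(F)[C:6]#[CH:3]>>C=C[n:9]1[n:8][n:4][cH:3][c:6]1C(F)F`

`C=CC[N:9]=[N+:8]=[N-:4].FC(F)[C:6]#[CH:3]>>C=CC[n:9]1[n:8][n:4][cH:3][c:6]1C(F)F`

The two reactions drawn here belong to one class: read from left to right, each is a 1,3-dipolar cycloaddition of an azide to an alkyne.

Both reactions use the same partner, a terminal alkyne in which C3 carries a hydrogen and C6 carries a difluoromethyl group. Both also use an organic azide, a chain of three nitrogen atoms: N9 bears the carbon substituent, N8 is the central atom with a formal positive charge, and N4 is the terminal atom with a formal negative charge. In both reactions two new bonds form, N9-C6 and N4-C3, and no bond breaks as drawn. These two bonds close a five-membered ring of N9, N8, N4, C3 and C6. The one group that is changed is the substituent on N9, an atom that gains a bond. In the vinyl member N9 bears a vinyl group, whose carbon-carbon double bond is attached directly to N9. In the allyl member N9 bears an allyl group, in which a methylene carbon stands between N9 and the double bond. That double bond is drawn unchanged in each product. Each product is a triazole with the vinyl or allyl group on N9, the difluoromethyl group on the neighbouring C6 and a hydrogen on C3.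

Both members' barriers are counted from the separated molecules; no structure is optimised anew for the other kind of energy: geometries and harmonic frequencies are those of B3LYP-D3(BJ)/def2-SVP; no lower barrier is named where the two lie within 1.0 kcal/mol; the numbers compared are barriers at B3LYP-D3(BJ)/def2-SVP in the gas phase; a free energy here means 298.15 K and an ideal gas at 1 atm for every molecule; two freely moving molecules have become one body at the saddle point, which trades translation and rotation for vibration, and the free energy counts this trade where the electronic energy does not. In electronic energy the barrier is 11.1 kcal/mol for the vinyl member and 9.6 kcal/mol for the allyl member; the allyl member's is the lower by 1.5 kcal/mol. The vinyl member's barrier stands at 23.6 kcal/mol and the allyl member's at 23.2 kcal/mol in free energy, a gap of 0.4 kcal/mol: too close to call. From electronic energy to free energy the vinyl member's barrier moves by +12.5 kcal/mol and the allyl member's by +13.6 kcal/mol; the gap between the two, counted as the allyl member's barrier less the vinyl member's, changes from -1.5 kcal/mol to -0.4 kcal/mol, by 1.1 kcal/mol. Among 420 counted pairs that 327 reactions of the class form, a gap moves by 0.5 kcal/mol in the median where a barrier moves by 12.5 kcal/mol (sizes alone), and by 1.0 kcal/mol or less in eight pairs of ten; 226 of the pairs have a gap that is called in electronic energy: in free energy the order is kept in 165 of these, turned round in 3 and too close to call in 58; this pair is among those counted. If a further pair of this class is in question, what the gap is in electronic energy serves as the estimate in free energy, and eight of ten stay within 1.0 kcal/mol of that; a single barrier is another matter: its median move, 12.5 kcal/mol, is at least twice the gap's, 0.5 kcal/mol; the 1.0 kcal/mol comes from the spread of the gaps' moves and says nothing of the error of the harmonic treatment. With 1.1 kcal/mol, the move of this pair's gap lies beyond the allowance of 1.0 kcal/mol; the order of the two is called in electronic energy and too close to call in free energy.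

How often such an estimate holds was counted on some computed cases of the class; for further cases it may hold less often.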